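Notes to self on the azide plus acrylamide cycloaddition, `Clc1ccccc1[N:3]=[N+:5]=[N-:2].NC(=O)[CH:9]=[CH2:7]>>NC(=O)[C@@H:9]1[N:2]=[N:5][N:3](c2ccccc2Cl)[CH2:7]1`.

Start with what sits where. In `Clc1ccccc1[N:3]=[N+:5]=[N-:2]` the three nitrogens run in a chain: N3 is bonded to the aryl ring, N5 is the middle atom with the formal positive charge, N2 is the terminal atom with the formal negative charge. The aryl carbon next to the one that carries N3 holds a chlorine. In `NC(=O)[CH:9]=[CH2:7]` the alkene has two different ends: C7 is the plain methylene end, C9 carries the primary amide group.

Now the product, `NC(=O)[C@@H:9]1[N:2]=[N:5][N:3](c2ccccc2Cl)[CH2:7]1`. The methylene carbon ends up on the aryl-bearing nitrogen, so N3-C7 forms. The amide-bearing carbon ends up on the terminal nitrogen, so N2-C9 forms. The alkene bond C7-C9 drops to a single bond, and N3-N5 drops to a single bond as well. The ring in the product is made of N3, N5, N2, C9 and C7, and C9 becomes a stereocentre. At the saddle point the reacting atoms form a ring of five atoms, and the amide carbonyl is s-cis to the C7-C9 double bond.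

Questions for the walk along the path. How high is the barrier? Where on the path does the transition state lie? How do the two new bonds stand relative to each other at the top? Does everything happen in one go, or is there a pause in between?

Conventions, so I don't mix things up when I reread this: barriers are counted from the complex of the two partners; unless something else is named they are given in electronic energy, in the gas phase, at B3LYP-D3(BJ)/def2-SVP. Also, bond orders are Wiberg bond orders in the IAO basis and charges are IAO charges.

On the reactant side, the things to watch are the two nitrogen-carbon gaps and what has been paid in energy. 27% into the stretch of the path in which the bonds change, the electronic energy at B3LYP-D3(BJ)/def2-SVP in the gas phase stands at 15.2 kcal/mol above the complex of the two partners; N3-C7 is 2.26 Å long (bond order 0.18), N2-C9 is 2.40 Å long (0.15).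

Next question is the top itself. The computed profile has an 18.1 kcal/mol barrier in electronic energy above the complex of the two partners at B3LYP-D3(BJ)/def2-SVP in the gas phase. A single point on the same geometry yields a 21.1 kcal/mol barrier in electronic energy above the complex of the two partners at ωB97M-V/def2-TZVP//B3LYP-D3(BJ)/def2-SVP in the gas phase. As for its place, the transition state lies at 46% of the stretch of the path in which the bonds change. In the calculation, judged by how far the bond changes have come, the transition state is early.

What about the pair of new bonds there? For these two, at the transition state, N3-C7 and N2-C9 are about equally far along. Their midpoints are worth keeping side by side: N3-C7 is half changed at 54% of the stretch of the path in which the bonds change, and N2-C9 is half changed at 58% of that stretch. On the question of a pause, along the path the bonds change in one stage.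

Last, go to the product end and check the same two distances and the energy once the ring is close to its drawn form. 96% into the stretch of the path in which the bonds change, the electronic energy at B3LYP-D3(BJ)/def2-SVP in the gas phase stands at 10.2 kcal/mol below the complex of the two partners; N3-C7 is 1.54 Å long (bond order 0.91), N2-C9 is 1.64 Å long (0.89).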